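The bonds that have to be made and broken can be read from the labelled reaction `COCC[C:8](C)=[O+:2][BH3-:7]>>COCC[C@@H:8](C)[O:2][BH2:7]`. As drawn, from left to right, this step is a hydride shift from boron to carbon in the Lewis adduct of a borane and a carbonyl compound. One bond forms, H7-C8, and one breaks, B7-H7, and H7 is the atom common to both. The reactant is a ketone whose carbonyl oxygen O2 is bound to a borane. C8, the carbonyl carbon, bears a methyl group, a chain of two methylene groups that ends in a methoxy group, and O2 through a double bond. O2 has two neighbours, C8 and B7, and is drawn with a formal positive charge. B7 bears O2 and three hydrogens, H7 among them, and is drawn with a formal negative charge. B7 and C8 have no bond to each other; O2 stands between them, so H7 passes from one neighbour of O2 to the other. The methoxy oxygen at the end of the chain carries no label, and its bonds are the same on both sides of the arrow, as are those of the methyl group and the methylene groups. Neither structure holds a ring. In the product, C8-O2 drops to a single bond. C8 now bears the former H7 and is a stereocentre, drawn in one configuration, with four different groups: the former H7, O2, the methyl group and the chain. O2 and B7 are drawn neutral. B7 bears two hydrogens besides O2, and B7-O2 is drawn as a single bond on both sides of the arrow. Counted from the reactant at its lowest located minimum: electronic energies, gas phase, geometries from B3LYP-D3(BJ)/def2-SVP throughout. From B3LYP-D3(BJ)/def2-SVP to ωB97M-V/def2-TZVP this step's barrier goes from 17.4 kcal/mol to 15.7 kcal/mol: by -1.7 kcal/mol. Among the 120 steps of its class computed alike the median move is -1.8 kcal/mol; between -2.6 kcal/mol and -0.8 kcal/mol lie eight of ten: this step lies inside that span. Add the class's median to a barrier at B3LYP-D3(BJ)/def2-SVP: in eight of ten or more of these steps the sum lay within 1.0 kcal/mol of the barrier at ωB97M-V/def2-TZVP; on a next step of the class allow for as much. For this step too the sum came within the allowance: 15.6 kcal/mol, 0.1 kcal/mol from its barrier at ωB97M-V/def2-TZVP; taken as it is, the barrier at B3LYP-D3(BJ)/def2-SVP misses that at ωB97M-V/def2-TZVP by 1.7 kcal/mol; this step is one of the 120 steps counted.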